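Across `C[C:5]([CH3:3])=[CH:4][C-:7](C)[N+:9]#[C:10]c1cccc(C#N)c1>>C[C:5](=[CH2:3])/[CH:4]=[C:7](C)\[N:9]=[CH:10]\c1cccc(C#N)c1`, the bond H3-C10 has to be made and the bond H3-C3 has to be broken. The step drawn here, read from left to right, is a [1,6] shift of hydrogen from a methyl group, cis to the dipole on the far carbon of the vinyl group, to the nitrile carbon of a C-vinyl nitrile ylide, giving a 2-azatriene. The reactant `C[C:5]([CH3:3])=[CH:4][C-:7](C)[N+:9]#[C:10]c1cccc(C#N)c1` is a neutral molecule drawn with two formal charges, negative on C7 and positive on N9. C3 is one of two methyl carbons on C5, and H3 is one of its three hydrogens. C5 is joined by a double bond to C4, a carbon with one hydrogen, and C4 is joined by a single bond to C7. C7 bears a methyl group of its own as well as N9. N9 is joined by a triple bond to C10, which has no hydrogen and carries a benzene ring, with a cyano group on that ring meta to the ring carbon attached to C10. The atoms C3, C5, C4, C7, N9 and C10 make up a chain of six, with the hydrogen leaving one end and arriving at the other. The product is `[CH2:3]=[C:5](C)/[CH:4]=[C:7](C)\[N:9]=[CH:10]\c1cccc(C#N)c1`, which carries no formal charges. In it, C3-C5 rises to a double bond, C5-C4 drops to a single bond and C4-C7 rises to a double bond. C3 is now a terminal methylene carbon, a double bond joins N9 and C10, and C10 bears the former H3 beside the benzene ring. Geometries from B3LYP-D3(BJ)/def2-SVP; on them electronic energies in the gas phase, barriers from the reactant at its lowest located minimum. At B3LYP-D3(BJ)/def2-SVP this step's barrier is 10.6 kcal/mol, at B3LYP-D3(BJ)/def2-TZVP 12.0 kcal/mol: a move by +1.4 kcal/mol. The class's own record, 166 steps computed alike: a median move of +1.4 kcal/mol, eight of ten from +1.1 kcal/mol to +1.7 kcal/mol: this step lies inside that span. The barrier at B3LYP-D3(BJ)/def2-TZVP of a next step computed alike is estimated by its barrier at B3LYP-D3(BJ)/def2-SVP with the class's median added, give or take 0.3 kcal/mol: among the steps counted the allowance covered eight of ten or more. The bare distance between this step's two barriers is 1.4 kcal/mol; the sum comes to 12.0 kcal/mol with the median, 0.0 kcal/mol away: within the allowance. This step is itself among the 166 steps counted.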